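The cyclopropyl member: `C[C@@H:9]([C:2](C1CC1)=[O:3])[Si:4](C)(C)C>>C/[CH:9]=[C:2](\C1CC1)[O:3][Si:4](C)(C)C`. The cyanomethyl member: `C[C@H:9]([C:2](CC#N)=[O:3])[Si:4](C)(C)C>>C/[CH:9]=[C:2](\CC#N)[O:3][Si:4](C)(C)C`. Taken from left to right as drawn, the one reaction is a 1,3-shift of a silyl group from carbon to oxygen and so is the other.

A single group is changed from one reaction to the other: the cyclopropyl member has a three-membered carbon ring where the cyanomethyl member has a methylene carrying a cyano group. On the left-hand side of each reaction stands a ketone: C2 is the carbonyl carbon, double-bonded to O3, and its neighbour C9 bears a methyl group, a hydrogen and the trimethylsilyl group, attached through Si4. On the right-hand side of each stands a silyl enol ether, with the silicon on oxygen. Between the two sides, in both members, the Si4-O3 bond forms and the Si4-C9 bond breaks, C9-C2 rises to a double bond and C2-O3 drops to a single bond. The changed group is bonded directly to C2 on both sides, so it sits on an atom whose bonds change. In the cyclopropyl member, a ring carbon is the atom attached to C2; in the cyanomethyl member, that atom is the methylene carbon, and the cyano group stands one carbon away from C2. On each side, one atom lies between C2 and Si4: C9 on the left, O3 on the right.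

What is compared throughout is the electronic reaction energy at B3LYP-D3(BJ)/def2-SVP; reaction energies are ranked with their signs, the more negative being the lower, and not ranked at 1.0 kcal/mol or less apart; for both members the reaction energy is taken between the reactant and the product, each at its lowest located minimum, right-hand side less left-hand side; the structures of reactants and products were optimised once, in the gas phase, and both media use them. The reaction energies in the gas phase are -6.2 kcal/mol (the cyclopropyl member) and -9.4 kcal/mol (the cyanomethyl member); the two differ by 3.2 kcal/mol, with the cyanomethyl member the lower. The cyclopropyl member's reaction energy in a conductor-like polarizable continuum model of toluene amounts to -5.2 kcal/mol, the cyanomethyl member's to -8.6 kcal/mol; the cyanomethyl member's reaction energy is the lower of the two, by 3.4 kcal/mol. Run the cyanomethyl member's reaction forwards and the cyclopropyl member's backwards, on paper: the energy of that exchange is the cyanomethyl member's reaction energy less the cyclopropyl member's. The shifts from the gas phase to the conductor-like model of toluene are +1.0 kcal/mol (the cyclopropyl member) and +0.8 kcal/mol (the cyanomethyl member); the difference reads -3.2 kcal/mol in the gas phase and -3.4 kcal/mol in the conductor-like model of toluene and so changes by 0.2 kcal/mol. The count for this class covers 196 pairs built from 185 reactions: signs aside, the median is 1.0 kcal/mol for a reaction energy's shift and 0.2 kcal/mol for a difference's change, and 0.4 kcal/mol bounds the change in eight pairs out of ten; a lower member can be named in the gas phase in 145 pairs: in the conductor-like model of toluene the same member is lower in 143, the other in none, and the call is too close in 2; this pair is part of that count. If the pair is a new one of this class, take the difference in the conductor-like model of toluene to be its value in the gas phase: within 0.4 kcal/mol of that value eight times out of ten; the lower member stays the lower in 143 of 145 pairs that can be ranked; one reaction energy alone shifts by 1.0 kcal/mol in the median, at least double the 0.2 kcal/mol of a difference; the counts compare one setting with the other and give no verdict on the continuum model. Carried over unchanged, this pair's difference would be off by 0.2 kcal/mol, within the 0.4 kcal/mol allowed; the cyanomethyl member stays the lower member, in the gas phase and in the conductor-like model of toluene.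

How often such an estimate holds was counted on some computed cases of the class; for further cases it may hold less often.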